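`C=[C:3]([CH:5]=O)[CH2:9][NH:8]C`

Four atoms, C3, C5, N8 and C9, make up the ring in which the bonds change at the saddle point. In the reactant `C=[C:3]([CH:5]=O)[CH2:9][NH:8]C` three of its edges are already drawn as bonds: C3 carries the formyl carbon C5 and the methylene carbon C9, and C9 carries the methylamino nitrogen N8. The fourth edge is the open one. N8-C5 forms, which hands the formyl group to nitrogen. C3-C5 breaks, and C9-N8 breaks as well. C9-C3 rises to a double bond. C3 keeps the methylene group to which it was doubly bonded from the start, so it ends with two double bonds in `C=[C:3]=[CH2:9]`, while nitrogen and the formyl group leave as `C[NH:8][CH:5]=O`. One molecule has become two, and every change is confined to the ring of four.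

The saddle point and the minima on both sides of it were optimised at B3LYP-D3(BJ)/def2-SVP in the gas phase. The two other levels were applied as single points on those same structures. How high is the barrier of this step, and by how much does the number differ when the level is changed? The convention comes first: barriers are counted from the minimum at the reactant end of the path; unless something else is named they are given in electronic energy, in the gas phase, at B3LYP-D3(BJ)/def2-SVP.

The shifts are taken in turn, each counted from the level of the geometries. For one of the two single-point levels, set against B3LYP-D3(BJ)/def2-SVP, M06-2X/def2-TZVP//B3LYP-D3(BJ)/def2-SVP raises the barrier, counted from the minimum at the reactant end of the path, by 4.1 kcal/mol, both in electronic energy in the gas phase. For the other, set against B3LYP-D3(BJ)/def2-SVP, ωB97M-V/def2-TZVP//B3LYP-D3(BJ)/def2-SVP raises the barrier, counted from the minimum at the reactant end of the path, by 4.2 kcal/mol, both in electronic energy in the gas phase.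

Next come the barriers themselves, in the same order of levels. For the passage through the ring of four, the barrier in electronic energy above the minimum at the reactant end of the path in the gas phase, always with the saddle point and the minima on both sides as optimised at B3LYP-D3(BJ)/def2-SVP, comes to 69.1 kcal/mol at B3LYP-D3(BJ)/def2-SVP, 73.2 kcal/mol at M06-2X/def2-TZVP and 73.3 kcal/mol at ωB97M-V/def2-TZVP.

What remains is the energy difference between the two ends of the path, again level by level. The geometry's own level yields a 10.8 kcal/mol reaction energy in electronic energy between the minima at the two ends of the path at B3LYP-D3(BJ)/def2-SVP in the gas phase. The single points on the two minima give a 10.6 kcal/mol reaction energy in electronic energy between the minima at the two ends of the path at M06-2X/def2-TZVP//B3LYP-D3(BJ)/def2-SVP in the gas phase and an 11.4 kcal/mol reaction energy in electronic energy between the minima at the two ends of the path at ωB97M-V/def2-TZVP//B3LYP-D3(BJ)/def2-SVP in the gas phase.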